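How high is the barrier for this step, and what does its transition state look like?

From `C[N-:8][N+:7]#[C:3]C(F)(F)F.O=[N+]([O-])c1cccc(C[C:5]#[CH:6])c1>>C[n:8]1[n:7][c:3](C(F)(F)F)[cH:6][c:5]1Cc1cccc([N+](=O)[O-])c1` the forecaster reasoned that the new five-membered ring should form in a strongly exothermic step. It reasoned that the transition state should therefore sit early on the path, with both forming bonds still long.

As drawn, from left to right, this step is a 1,3-dipolar cycloaddition of a nitrile imine to an alkyne.

Let us take the drawing slowly, atom by atom. Partner A is `C[N-:8][N+:7]#[C:3]C(F)(F)F`, which bears C3, N7 and N8, and partner B is `[CH:6]#[C:5]Cc1cccc([N+](=O)[O-])c1`, which bears C5 and C6. In partner A, C3 carries the trifluoromethyl group, N7 is the middle atom, and N8 carries the methyl group and the formal negative charge. In partner B, C6 is the terminal carbon of the alkyne, and C5 is the internal one, joined to the methylene that leads to the nitrated ring. The two bonds that form are C3-C6 and N8-C5, and they close a five-membered ring that has N7 in it.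

Now follow the rest of the forecaster's thinking, because each length it guessed grew out of these groups. The forecaster reasoned that the trifluoromethyl group should make C3 the more reactive end of the dipole. It expected C6 to be the matching end of partner B, since a monoalkylated alkyne should carry its larger orbital coefficient on the unsubstituted carbon. The forecaster judged that these two effects should reinforce each other, so that C3-C6 should stand at the shorter distance at the transition state. It expected the benzylic group on C5 to keep N8-C5 the longer of the two. The forecaster reasoned that the reactivity of the dipole and the trifluoromethyl activation should keep the barrier down. It expected the methylene to insulate the remote nitro group from the reaction.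

Now we can turn to the calculation. On the way from the two molecules to the ring, the path has a single stage.

Geometry comes first. The optimised structure has a C3-C6 distance of 2.19 Å at the transition state. The forecast of 2.20 Å for C3-C6 came out 0.01 Å too long, which counts as a hit. The other forming bond shows an N8-C5 distance of 2.67 Å. The forecast of 2.42 Å for N8-C5 came out 0.25 Å too short. For scale, the finished ring has a C3-C6 distance of 1.41 Å at the product end of the path and an N8-C5 distance of 1.37 Å.

Energies are the next question. The level is ωB97M-V/def2-TZVP//B3LYP-D3(BJ)/def2-SVP in the gas phase, the energies are given in electronic energy and a barrier is counted from the separated molecules, unless something else is named. Each partner has to pay for reaching its new shape, and the electronic distortion energy of partner A at B3LYP-D3(BJ)/def2-SVP in the gas phase, 10.6 kcal/mol, is larger than that of partner B, 5.7 kcal/mol. Once distorted, the two partners meet with an electronic interaction energy of -14.7 kcal/mol between the two distorted partners at the transition state at B3LYP-D3(BJ)/def2-SVP in the gas phase. For the climb itself, the calculation gives a barrier that comes to 7.5 kcal/mol in electronic energy above the separated molecules at ωB97M-V/def2-TZVP//B3LYP-D3(BJ)/def2-SVP in the gas phase. The blind forecast of 13.0 kcal/mol for the barrier in electronic energy above the separated molecules at ωB97M-V/def2-TZVP//B3LYP-D3(BJ)/def2-SVP in the gas phase came out 5.5 kcal/mol too high. On the other side of the saddle point stands a reaction energy of -119.4 kcal/mol in electronic energy between the separate, relaxed molecules of the two sides at ωB97M-V/def2-TZVP//B3LYP-D3(BJ)/def2-SVP in the gas phase.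

That leaves the last part of your question, how far the bonds have come at the saddle point. For this, charges are IAO charges and bond orders are Wiberg bond orders in the IAO basis, at B3LYP-D3(BJ)/def2-SVP. The two forming bonds carry a C3-C6 bond order of 0.26 at the transition state and an N8-C5 bond order of 0.14. As a pair they show a synchronicity of 0.71 at the transition state. Inside the partners, the calculation has a C3-N7 bond order of 1.92 at the transition state, an N7-N8 bond order of 1.58 and a C6-C5 bond order of 2.62. On average the two forming bonds stand at 15% of their change in bond order. The blind forecast that the transition state would be early holds: the saddle point is early.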